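Start from the ring: the reacting atoms in `C/[N:3]=[N+:9](\C)[N-:7]c1cccc(F)c1.Br[C:8]#[CH:4]>>C[N:3]1[N:9](C)[N:7](c2cccc(F)c2)[C:8](Br)=[CH:4]1` are N3, N9, N7, C8 and C4, and at the saddle point they form a ring of five atoms.

As drawn, from left to right, this step is a 1,3-dipolar cycloaddition of an azimine to an alkyne.

Now the azimine, atom by atom. Its chain runs N3, N9, N7. N3 carries a methyl group and is drawn with a double bond to N9. N9 carries another methyl group and the formal plus charge. N7 carries the formal minus charge and an aryl group, a phenyl ring with fluorine at the meta position, counted from the carbon bound to N7. So each nitrogen of the chain bears one group, and the two ends of the chain differ: methyl on N3, aryl on N7.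

The alkyne has two carbons, C8 and C4, joined by a triple bond, with bromine on C8 and hydrogen on C4. Its two ends differ as well.

The pairing as drawn: N3 meets C4, and N7 meets C8. The methyl-bearing end of the chain goes to the hydrogen-bearing carbon, and the aryl-bearing end goes to the bromine-bearing carbon. Two bonds form, N3-C4 and N7-C8. In the same step N3-N9 drops to a single bond, and C4-C8 drops from a triple to a double bond. N9-N7 is a single bond in both drawings.

The product `C[N:3]1[CH:4]=[C:8](Br)[N:7](c2cccc(F)c2)[N:9]1C` is a neutral five-membered ring with N3, N9, N7, C8 and C4 in sequence, and the double bond lies between C8 and C4. Each group stays on its atom: methyl on N3 and N9, aryl on N7, bromine on C8, hydrogen on C4. N9 now has N3 and N7 as ring neighbours and its methyl group outside the ring. The aryl-bearing N7 stands next to the bromine-bearing C8, and the methyl-bearing N3 stands next to C4 with its hydrogen. The formal charges of N9 and N7 are gone in the drawing. Nothing leaves: every atom of both reactants is in the product.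

A bond's progress is the share made of its change in Wiberg bond order from end to end of the path; the energies, electronic, in the gas phase, at B3LYP-D3(BJ)/def2-SVP, count from the complex of the two partners. This step's barrier is 17.2 kcal/mol and its reaction energy -46.5 kcal/mol. The saddle point in numbers: N3-C4 2.03 Å (bond order 0.39) and N7-C8 2.34 Å (bond order 0.24). There the two forming bonds have come 29% of their way on the mean; in its class, 158 steps computed alike, the median is 30% and eight of ten lie between 28% and 32%: this step lies at the lower edge of that span, within a point of its end. Halved at the median of their reaction energies, -51.5 kcal/mol, these steps show a median of 29% at the saddle points of the more downhill half and of 30% in the other half: within a point of each other: in this class the two halves do not part; this step is of the less downhill half. Over 87 classes computed alike the classes' saddle points lie at a median of 27% in the most downhill third of the classes, by their median reaction energies (-107.9 kcal/mol to -31.5 kcal/mol), of 39% in the middle third and of 51% in the third at the uphill end (-9.5 kcal/mol to +39.7 kcal/mol); this step's class, at -51.5 kcal/mol, stands in the first third; for related steps textbooks know this direction, the more downhill the earlier the saddle point, as the Hammond postulate. In this step's class the bonds have come within 2 points of the class's median in eight of ten or more of the steps: so much to allow for on a next step of the class.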